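A: The forecaster could see the two drawn structures, the list of bonds that change, the level and the medium. It saw no energy, no length and no bond order from the calculation. The reactant is `[H]/N=[C:4]1\[O:1]C[C:8](C)=[C:2]1C`, a ring of five atoms that holds O1, with an imine nitrogen outside the ring on C4.

B: And the product?

A: The product is `C[C:2](=[C:4]=N)[C:8]1(C)C[O:1]1`. O1 now sits in a ring of three atoms, and C4 is the middle atom of a cumulated unit that ends in nitrogen. With labels the change is `[H]/N=[C:4]1\[O:1]C[C:8](C)=[C:2]1C>>C[C:2]([C:8]1(C)C[O:1]1)=[C:4]=N`.

B: Read the bonds off for me.

A: C4-O1 breaks. C8-O1 forms. C2-C8 drops to a single bond, and C4-C2 rises to a double bond. Both C8 and C2 carry a methyl group.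

B: So one oxygen leaves one end of a three-carbon chain and lands on the other end. How did the forecaster get from there to a barrier?

A: The forecaster pictured the oxygen walking across the allylic array in a single motion. It reasoned that such a shift of one atom would be electronically disfavoured and would need a distorted arrangement with O1 bridging C4 and C8. The forecaster thought that the methyl groups would help only slightly. From the small oxygen ring and the cumulated unit in the product it expected the step to cost energy. The guessed barrier was set in the range that the forecaster thought typical of forbidden shifts and ring contractions.

B: And the geometry at the saddle point?

A: The forecaster argued that an energy-consuming step toward such a product should have a transition state that resembles the product. It expected the breaking bond to be long and the new bond to be about as long, with O1 almost evenly between the two carbons. The forecaster judged the transition state to be late.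

B: Then the calculation. What is the shape of the reacting atoms at the saddle point?

A: O1, C4, C2 and C8 close a ring of four atoms there. The new contact is the place to start: the optimised structure has a C8-O1 distance of 2.05 Å at the transition state, against a C8-O1 distance of 1.42 Å at the product end of the path. On that contact, the blind forecast of 2.00 Å for C8-O1 at the transition state was 0.05 Å too short, which counts as a hit.

B: The bond that goes?

A: It starts from a C4-O1 distance of 1.37 Å at the reactant end of the path. At the saddle point the calculation finds a C4-O1 distance of 2.27 Å at the transition state. The forecast of 2.05 Å for C4-O1 was 0.22 Å too short.

B: Lengths alone do not tell me how far each bond has changed. What do the bond orders say?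

A: A word on definitions: bond orders are Wiberg bond orders in the IAO basis and charges are IAO charges, at B3LYP-D3(BJ)/def2-SVP. The saddle point shows a bond order of 0.34 for C8-O1 at the transition state and a bond order of 0.24 for C4-O1. Within the carbon chain there is a bond order of 1.33 for C2-C8 and a bond order of 1.39 for C4-C2.

B: Does the oxygen carry charge while it is between the two carbons?

A: The computed charges are -0.35 e on O1 at the reactant end of the path and -0.59 e on O1 at the transition state. For the carbon that receives it they are 0.00 e on C8 at the reactant end of the path and 0.19 e on C8 at the transition state.

B: Put the two oxygen bonds on a common scale.

A: C8-O1 stands at 34% of its change in bond order, and C4-O1 stands at 78% of its change in bond order. On average the two forming and breaking bonds stand at 56% of their change in bond order. Regarding the position of the saddle point, the blind forecast that the transition state would be late does not hold: this is a central transition state.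

B: Now the energies. What is the convention?

A: Throughout, barriers are counted from the minimum at the reactant end of the path; unless something else is named they are given in electronic energy, in the gas phase, at ωB97M-V/def2-TZVP//B3LYP-D3(BJ)/def2-SVP. The two ends of the path are separated by a reaction energy of 48.2 kcal/mol in electronic energy between the minima at the two ends of the path at ωB97M-V/def2-TZVP//B3LYP-D3(BJ)/def2-SVP in the gas phase.

B: And the climb to the four-atom ring?

A: It comes out as a barrier of 86.7 kcal/mol in electronic energy above the minimum at the reactant end of the path at ωB97M-V/def2-TZVP//B3LYP-D3(BJ)/def2-SVP in the gas phase. Here the blind forecast of 44.0 kcal/mol for the barrier in electronic energy above the minimum at the reactant end of the path at ωB97M-V/def2-TZVP//B3LYP-D3(BJ)/def2-SVP in the gas phase was 42.7 kcal/mol too low.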